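`F/[CH:9]=[CH:7]/[CH:3]=[CH2:8].O=C[CH:1]=[CH2:6]`

Two carbon-carbon bonds have to be made in this step: C8-C1 forms and C9-C6 forms. None of the bonds of the two starting molecules is broken outright. In the fluorinated diene `F/[CH:9]=[CH:7]/[CH:3]=[CH2:8]`, C8-C3 drops to a single bond and C7-C9 drops to a single bond, while C3-C7 rises to a double bond. In the aldehyde `O=C[CH:1]=[CH2:6]`, C1-C6 drops to a single bond. The product `O=C[C@H:1]1[CH2:8][CH:3]=[CH:7][C@H:9](F)[CH2:6]1` is a ring of six carbon atoms in which C1 carries the formyl group and C9 carries the fluorine; C6 lies between these two carbons.

At the saddle point the reacting atoms form a ring of six atoms, and the located structure is the exo one, with the diene s-cis. This saddle point and the minima on both sides of it were optimised at B3LYP-D3(BJ)/def2-SVP in the gas phase. Every other level discussed below is a single point on those structures, and what can be said is limited to these levels and this one saddle point.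

How high is the barrier at the level of the geometry itself, and what does the step release? On conventions, energies are given in electronic energy at B3LYP-D3(BJ)/def2-SVP in the gas phase, unless something else is named, and a barrier is counted from the separated molecules. The optimisation yields a 10.6 kcal/mol barrier in electronic energy above the separated molecules at B3LYP-D3(BJ)/def2-SVP in the gas phase. For the balance between the two sides it yields a -45.5 kcal/mol reaction energy in electronic energy between the separate, relaxed molecules of the two sides at B3LYP-D3(BJ)/def2-SVP in the gas phase.

What number does a reader meet when the same step is quoted at another level? Two such levels are available here. The single points of one of them return a 16.3 kcal/mol barrier in electronic energy above the separated molecules at M06-2X/def2-TZVP//B3LYP-D3(BJ)/def2-SVP in the gas phase. Expressed as a difference, set against B3LYP-D3(BJ)/def2-SVP, M06-2X/def2-TZVP//B3LYP-D3(BJ)/def2-SVP raises the barrier, counted from the separated molecules, by 5.7 kcal/mol, both in electronic energy in the gas phase. The accompanying value for the whole step is a -45.5 kcal/mol reaction energy in electronic energy between the separate, relaxed molecules of the two sides at M06-2X/def2-TZVP//B3LYP-D3(BJ)/def2-SVP in the gas phase.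

The remaining level assigns the saddle point an 18.4 kcal/mol barrier in electronic energy above the separated molecules at ωB97X-D/def2-TZVP//B3LYP-D3(BJ)/def2-SVP in the gas phase. For the whole step it has a -46.2 kcal/mol reaction energy in electronic energy between the separate, relaxed molecules of the two sides at ωB97X-D/def2-TZVP//B3LYP-D3(BJ)/def2-SVP in the gas phase. As for the barrier, set against B3LYP-D3(BJ)/def2-SVP, ωB97X-D/def2-TZVP//B3LYP-D3(BJ)/def2-SVP raises the barrier, counted from the separated molecules, by 7.8 kcal/mol, both in electronic energy in the gas phase.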